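In `C[N:5]1[C:9](=O)[CH2:4][C@@:1]1(C)c1cccnc1>>C[N:5]=[C:9]=O.C[C:1](c1cccnc1)=[CH2:4]`, C1 carries a methyl group and a pyridine ring, N5 carries a methyl group, C9 carries the carbonyl oxygen, and C4 is a methylene group lying between C1 and C9. The reactant contains a four-membered ring. The step drawn here, read from left to right, is a [2+2] cycloreversion of a beta-lactam to an alkene and an isocyanate. Two bonds break, C4-C9 and C1-N5. C4-C1 rises to a double bond in the alkene, and N5-C9 rises to a double bond in the isocyanate. C4-C9 joins the methylene carbon to the carbonyl carbon, and C1-N5 joins the nitrogen to the carbon bearing the pyridine ring. Do these two bonds change at one pace, or does one of them run ahead? Where between reactant and product does the saddle point lie?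

The optimised reactant has a C4-C9 distance of 1.54 Å at the reactant end of the path and a C1-N5 distance of 1.48 Å. The saddle point has lengths of 1.65 Å for C4-C9 and 2.57 Å for C1-N5 at the transition state. By bond order is meant the Wiberg bond order in the IAO basis, by charge the IAO charge, at B3LYP-D3(BJ)/def2-SVP. For the two ring bonds, the bond order of C4-C9 at the transition state, 0.72, is larger than that of C1-N5, 0.15. At the transition state, C1-N5 is further along than C4-C9. C1-N5 stands at 84% of its change in bond order at the transition state, while C4-C9 stands at 23% of its change in bond order. On average the two breaking bonds stand at 54% of their change in bond order, and the saddle point is central.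

What charge does N5 carry as its bond to C1 opens? The calculation places -0.20 e on N5 at the reactant end of the path and -0.42 e on N5 at the transition state. C1, at the other end of this bond, has 0.14 e on C1 at the reactant end of the path and 0.19 e on C1 at the transition state.

How high is the barrier, and where does the step end? Unless something else is named, barriers are counted from the minimum at the reactant end of the path and given in free energy (harmonic, 1 atm), in the gas phase, at ωB97M-V/def2-TZVP//B3LYP-D3(BJ)/def2-SVP. The step has a barrier that comes to 49.1 kcal/mol in free energy (harmonic, 1 atm) above the minimum at the reactant end of the path at ωB97M-V/def2-TZVP//B3LYP-D3(BJ)/def2-SVP in the gas phase. The path ends with a 7.3 kcal/mol reaction energy in free energy (harmonic, 1 atm) between the minima at the two ends of the path at ωB97M-V/def2-TZVP//B3LYP-D3(BJ)/def2-SVP in the gas phase.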